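Look at the step as drawn: `CC[C:5]#[N+:1][O-:8].CCO[C:6]#[CH:3]>>CCO[c:6]1[o:8][n:1][c:5](CC)[cH:3]1`. Two bonds have to be made, C5-C3 and O8-C6, and none is drawn as breaking. C5 carries the ethyl group, C6 carries the ethoxy group, and C3 carries a hydrogen. C5-N1 and C3-C6 are drawn as triple bonds on the left, and on the right both stand in a five-membered ring. The step drawn here, read from left to right, is a 1,3-dipolar cycloaddition of a nitrile oxide to an alkyne.

At the saddle point, the reacting atoms C5, C3, C6, O8 and N1 form a ring of five atoms. That saddle point and the minima on both sides were optimised once, at B3LYP-D3(BJ)/def2-SVP. Every other level you meet here is a single point on those geometries.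

So what are you asking? How high is the barrier at each level, and how far does the number differ from one level to the next? Start with the level of the geometry. The level is B3LYP-D3(BJ)/def2-SVP in the gas phase, the energies are given in electronic energy and a barrier is counted from the separated molecules, unless something else is named. For the climb, the calculation gives a barrier of 7.6 kcal/mol at B3LYP-D3(BJ)/def2-SVP in the gas phase, in electronic energy, above the separated molecules. For the whole step, you get a reaction energy of -90.2 kcal/mol at B3LYP-D3(BJ)/def2-SVP in the gas phase, in electronic energy, between the separate, relaxed molecules of the two sides.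

Which level comes next? The names suggest one basis set after another, so take B3LYP-D3(BJ)/def2-TZVP. Here you find a barrier of 10.3 kcal/mol at B3LYP-D3(BJ)/def2-TZVP//B3LYP-D3(BJ)/def2-SVP in the gas phase, in electronic energy, above the separated molecules. The whole step comes to a reaction energy of -84.5 kcal/mol at B3LYP-D3(BJ)/def2-TZVP//B3LYP-D3(BJ)/def2-SVP in the gas phase, in electronic energy, between the separate, relaxed molecules of the two sides. And the shift? With B3LYP-D3(BJ)/def2-SVP as the reference, B3LYP-D3(BJ)/def2-TZVP//B3LYP-D3(BJ)/def2-SVP gives a barrier, counted from the separated molecules, that is 2.7 kcal/mol higher, in electronic energy in the gas phase.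

Now turn to a level with another name on the same basis set, ωB97X-D/def2-SVP. What stands there? You read a barrier of 11.8 kcal/mol at ωB97X-D/def2-SVP//B3LYP-D3(BJ)/def2-SVP in the gas phase, in electronic energy, above the separated molecules. For the whole step, the number is a reaction energy of -96.1 kcal/mol at ωB97X-D/def2-SVP//B3LYP-D3(BJ)/def2-SVP in the gas phase, in electronic energy, between the separate, relaxed molecules of the two sides. How large is this shift? With B3LYP-D3(BJ)/def2-SVP as the reference, ωB97X-D/def2-SVP//B3LYP-D3(BJ)/def2-SVP gives a barrier, counted from the separated molecules, that is 4.2 kcal/mol higher, in electronic energy in the gas phase.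

One level remains, and its name differs in both parts. The climb comes out as a barrier of 11.5 kcal/mol at M06-2X/6-31G(d)//B3LYP-D3(BJ)/def2-SVP in the gas phase, in electronic energy, above the separated molecules. The whole step stands at a reaction energy of -97.4 kcal/mol at M06-2X/6-31G(d)//B3LYP-D3(BJ)/def2-SVP in the gas phase, in electronic energy, between the separate, relaxed molecules of the two sides. And the last shift? With B3LYP-D3(BJ)/def2-SVP as the reference, M06-2X/6-31G(d)//B3LYP-D3(BJ)/def2-SVP gives a barrier, counted from the separated molecules, that is 3.9 kcal/mol higher, in electronic energy in the gas phase.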